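The forecaster thought of the ring in `CC[c:3]1[n:9][n:11][cH:2][n:4][n:1]1.C[C:6]#[CH:5]>>CC[C@:3]12[N:9]=[N:11][C@H:2]([N:4]=[N:1]1)[C:6](C)=[CH:5]2` as an electron-poor diene that would take electrons from the triple bond. As drawn, from left to right, this step is a Diels-Alder reaction of an azine with an alkyne. Partner A is `CC[c:3]1[n:9][n:11][cH:2][n:4][n:1]1`, which bears N1, C2, C3, N4, N9 and N11, and partner B is `[CH:5]#[C:6]C`, which bears C5 and C6.

The drawing alone tells a good deal. Partner A is a six-membered ring of two carbons and four nitrogens, with an ethyl group on C3 and a lone hydrogen on C2. Those two carbons stand opposite each other in the ring, with N1 and N9 beside C3, and N4 and N11 beside C2. Partner B is a chain of three carbons: C5 is the end of the triple bond and carries hydrogen, while C6 carries the methyl group. Two bonds form, C3-C5 and C2-C6, and they join the two ring carbons through the two alkyne carbons. In the product, N9-N11, N1-N4 and C5-C6 are all drawn as double bonds. The result is a bicycle with two bridges of two nitrogens each and one bridge of two carbons.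

From these structures the forecaster reasoned that the methyl group would push electron density toward C5. It judged C5 the stronger donor end of the triple bond. It thought the ethyl group would make C3 a little less ready to accept electrons than the bare C2. The ethyl group would also hamper approach to C3. The forecaster concluded that these pushes would partly cancel in the pairing drawn. It expected only moderate asynchrony between the two new bonds. The forecaster expected C3-C5 to be somewhat further along, because the terminal carbon should be the stronger donor and its hydrogen should offer little hindrance. C2-C6 should trail, since the methyl group on C6 should get in the way and C6 should be the poorer donor.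

On the height of the barrier, the forecaster reasoned that the ring would lose stabilization and that the triple bond would have to bend. It thought the attraction between the electron-poor ring and the electron-rich triple bond would keep the cost below that of a neutral addition. It expected the ethyl group to raise the barrier a little and the methyl group to lower it a little. The transition state should be central.

Now to the calculated path. A chemist checks the saddle point before anything else, and this one has a single imaginary frequency of 470i cm-1. Along the path the bonds change in one stage.

Start with the bond to the ethyl-bearing carbon. The optimised structure has C3-C5 measuring 2.13 Å at the transition state. The forecast of 2.18 Å for C3-C5 came out 0.05 Å too long, which counts as a hit. Across the ring, the saddle point has C2-C6 measuring 2.23 Å. The forecast of 2.30 Å for C2-C6 came out 0.07 Å too long, which counts as a hit. C2-C6 at the transition state, 2.23 Å, is longer than C3-C5, 2.13 Å. For scale, the finished product has C3-C5 measuring 1.49 Å at the product end of the path and C2-C6 measuring 1.50 Å.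

How far have the bonds come? The bond orders are of Wiberg's kind, in the IAO basis and the charges are IAO charges, at B3LYP-D3(BJ)/def2-SVP. The two new links carry C3-C5 with a bond order of 0.34 at the transition state and C2-C6 with a bond order of 0.29. In the old ring the saddle point shows N1-N4 with a bond order of 1.59, C3-N1 with a bond order of 1.22 and N4-C2 with a bond order of 1.27. The old triple bond stands as C5-C6 with a bond order of 2.47. C3-C5 stands at 33% of its change in bond order, and C2-C6 stands at 29% of its change in bond order. On average the two forming bonds stand at 31% of their change in bond order. The blind forecast that the transition state would be central does not hold: this is an early transition state.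

Between the two new bonds the step shows a synchronicity of 0.93 at the transition state, and C3-C5 and C2-C6 are about equally far along at the transition state. Of the stretching of the two forming bonds in the imaginary mode, C3-C5 makes up 49%, and of the stretching of the two forming bonds in the imaginary mode, C2-C6 makes up 51%. Charge moves too: partner A has taken up 0.10 e of charge at the transition state, and partner B has given up 0.10 e of charge at the transition state.

Next comes the cost. Unless something else is named, an energy here is an electronic energy at ωB97M-V/def2-TZVP on geometries from B3LYP-D3(BJ)/def2-SVP in the gas phase and a barrier is counted from the separated molecules. The electronic distortion energy of partner A at B3LYP-D3(BJ)/def2-SVP in the gas phase, 18.7 kcal/mol, is larger than that of partner B, 10.9 kcal/mol. The 18.7 kcal/mol of electronic energy to distort partner A, the 10.9 kcal/mol of electronic energy to distort partner B and the electronic interaction energy of -16.0 kcal/mol between them add up to the barrier of 13.6 kcal/mol in electronic energy above the separated molecules at B3LYP-D3(BJ)/def2-SVP in the gas phase. The step as a whole comes to a -38.8 kcal/mol reaction energy in electronic energy between the separate, relaxed molecules of the two sides at ωB97M-V/def2-TZVP//B3LYP-D3(BJ)/def2-SVP in the gas phase.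

Solvent is the next thing a chemist asks about. At B3LYP-D3(BJ)/def2-SVP, in electronic energy, the SMD (solvation model based on density) continuum model of toluene in place of the gas phase raises the barrier, counted from the separated molecules, by 2.9 kcal/mol. At B3LYP-D3(BJ)/def2-SVP, in electronic energy, the SMD (solvation model based on density) continuum model of acetonitrile in place of the gas phase raises the barrier, counted from the separated molecules, by 1.9 kcal/mol.

That leaves the height of the barrier itself. Level after level on the same structures (the saddle point and the minima on both sides, from B3LYP-D3(BJ)/def2-SVP), the barrier in electronic energy above the separated molecules in the gas phase reads 13.6 kcal/mol at B3LYP-D3(BJ)/def2-SVP, 20.2 kcal/mol at B3LYP/6-31G(d), 15.5 kcal/mol at M06-2X/6-311+G(d,p), 17.4 kcal/mol at M06-2X/def2-TZVP and 17.5 kcal/mol at ωB97M-V/def2-TZVP. The blind forecast of 22.0 kcal/mol for the barrier in electronic energy above the separated molecules at ωB97M-V/def2-TZVP//B3LYP-D3(BJ)/def2-SVP in the gas phase came out 4.5 kcal/mol too high.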